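Exam question: state which bonds change in the reaction `CC(C)[C:3](C)=[N+:2]=[CH-:1].[CH4:6]>>CC(C)[CH:3](C)/[N:2]=[CH:1]\[CH3:6]`, where the transition state lies on the path, and how high the barrier is.

Two bonds form, C6-C1 and C3-H6, and one bond breaks, C6-H6. C3-N2 drops to a single bond. The reactants are `[CH-:1]=[N+:2]=[C:3](C)C(C)C` and methane, `[CH4:6]`. In the first of these, the three atoms C1, N2 and C3 make a cumulated chain with two double bonds as drawn. C1 carries one hydrogen and the formal negative charge, N2 carries the formal positive charge, and C3 carries a methyl group and an isopropyl group. In methane, C6 carries H6 and three further hydrogens. The net change adds C6 and H6 across the two outer atoms of the chain: C6 goes to C1 and H6 goes to C3. The carbon skeleton of the product joins the methyl group of methane to C1 through a new bond, C6-C1, and the chain of C1, N2 and C3 stays intact. The product as drawn, `[CH3:6]/[CH:1]=[N:2]\[CH:3](C)C(C)C`, has no formal charges. In it, C3 carries the former H6, the methyl group, the isopropyl group and N2 through four single bonds. C1 is doubly bonded to N2 and carries its hydrogen and the methyl group of C6.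

For the path, what follows is electronic energy at B3LYP-D3(BJ)/def2-SVP in the gas phase wherever nothing else is named, with each barrier counted from the complex of the two partners. Throughout, the bond orders are of Wiberg's kind, in the IAO basis. The distances to watch are C6-C1, C3-H6 and C6-H6. In the calculation, 1% into the stretch of the path in which the bonds change, the electronic energy at B3LYP-D3(BJ)/def2-SVP in the gas phase stands at 20.3 kcal/mol above the complex of the two partners; C6-C1 is 2.66 Å long (bond order 0.04), C3-H6 is 1.85 Å long (0.06), C6-H6 is 1.10 Å long (0.92).

Where does the transition state lie? The transition state lies at 35% of the stretch of the path in which the bonds change. How is that position judged? Judged by how far the bond changes have come, the transition state is central. How high is the transition state? The step has a 45.3 kcal/mol barrier in electronic energy above the complex of the two partners at B3LYP-D3(BJ)/def2-SVP in the gas phase. Beside it stands a 47.3 kcal/mol barrier in electronic energy above the complex of the two partners at ωB97M-V/def2-TZVP//B3LYP-D3(BJ)/def2-SVP in the gas phase. The path has a single stage.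

The atoms to look at next are C3 and H6, then C6 and C1. On the computed path, 51% into the stretch of the path in which the bonds change, the electronic energy at B3LYP-D3(BJ)/def2-SVP in the gas phase stands at 37.3 kcal/mol above the complex of the two partners; C6-C1 is 2.36 Å long (bond order 0.64), C3-H6 is 1.12 Å long (0.79), C6-H6 is 1.73 Å long (0.15). The point at 51% of that stretch is not the path's end: its energy stands 77.6 kcal/mol above the minimum at the product end of the path. For the whole step the calculation finds a reaction energy in electronic energy between the minima at the two ends of the path at B3LYP-D3(BJ)/def2-SVP in the gas phase that comes to -40.3 kcal/mol.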